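Question: in `C[C:5](O/[C:4](N)=[CH:8]/O)=[O:7]>>C[C@:5]12O[C@@:4]1(N)[C@H:8](O)[O:7]2`, with C5-C4 and C8-O7 to be made and the double bonds C4-C8 and C5-O7 to be reduced to single bonds, what is the barrier of this step, and what is to be allowed for on a next step of the same class?

This step is classed by the bonds that change in it: a carbon-carbon bond forms, a carbon-oxygen bond forms, a carbon-carbon double bond becomes a single bond and a carbon-oxygen double bond becomes a single bond; the other members are steps that start from one molecule, taken from a public data set and computed anew, that share this pattern. The sorting looks at the changing bonds and at which of them share an atom, at nothing beyond in the molecule; the members hold up to 9 non-hydrogen atoms.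

The reactant is an ester. C5 is its carbonyl carbon: it is double-bonded to O7 and bears a methyl group and a single-bonded oxygen. That oxygen links C5 to C4, which bears an amino group and is double-bonded to C8. C8 bears a hydroxyl group and one hydrogen.

Two bonds form: C5-C4 joins the carbonyl carbon to the carbon that holds the ester oxygen, and C8-O7 joins the hydroxyl-bearing carbon to the carbonyl oxygen. C4-C8 drops to a single bond, and C5-O7 drops to a single bond. At the saddle point the reacting atoms C5, C4, C8 and O7 form a ring of four atoms.

The product is bicyclic, with a new three-membered ring of C5, C4 and the linking oxygen fused along C5-C4 to a new four-membered ring that closes through O7. O7 now bridges C5 and C8.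

Barriers from the minimum at the reactant end of the path, in electronic energy, in the gas phase, on geometries optimised at B3LYP-D3(BJ)/def2-SVP. From B3LYP-D3(BJ)/def2-SVP to ωB97M-V/def2-TZVP this step's barrier goes from 71.4 kcal/mol to 68.5 kcal/mol: by -2.9 kcal/mol. The class's own record, 118 steps computed alike: a median move of -2.7 kcal/mol, eight of ten from -4.7 kcal/mol to -1.2 kcal/mol: this step lies inside that span. What to allow for on a next step of this class computed alike: 2.0 kcal/mol around the barrier at B3LYP-D3(BJ)/def2-SVP with the class's median added, as in eight of ten or more of these steps. This step's own barriers, 71.4 kcal/mol at B3LYP-D3(BJ)/def2-SVP and 68.5 kcal/mol at ωB97M-V/def2-TZVP, differ by 2.9 kcal/mol; adding the median gives 68.7 kcal/mol and leaves 0.2 kcal/mol: within the allowance. This step is one of the 118 steps counted.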